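`C1CC12[C@H]1C[N:3]1[CH2:9]2`

How high is the barrier when a hydrogen shifts from carbon to nitrogen in this small tricyclic amine, and how far can I trust that figure for a like step?

Take the drawing as it stands, with the groups on N3 and C9: `C1CC12[C@H]1C[N:3]1[CH2:9]2>>C1CC12[C@H]1C[NH+:3]1[CH-:9]2`. Sorted by what happens to the bonds, this step stands with steps that start from one molecule, from two public data sets, recomputed at one level, in which likewise a hydrogen-nitrogen bond forms and a carbon-hydrogen bond breaks. In the steps of one class the same bonds change and the same ones share an atom; the members have at most 9 non-hydrogen atoms.

The reactant is a saturated amine of six carbons and one nitrogen. N3 is a tertiary amine nitrogen: it bears no hydrogen, and its three neighbours are a methylene carbon, a methine carbon and C9. The methylene carbon and the methine carbon close a three-membered ring with N3, an aziridine. N3 and the methine carbon also belong to a four-membered ring, an azetidine, which C9 and a quaternary carbon complete. The aziridine and the azetidine share the bond between N3 and the methine carbon. C9 is a methylene carbon as well, bearing H9 and a second hydrogen, and its two other neighbours are N3 and the quaternary carbon. That quaternary carbon is a spiro centre, since it is also a member of a cyclopropane ring whose two remaining carbons are methylene groups. N3 and C9 are directly bonded, and H9 starts on one of them and ends on the other. The C9-H9 bond breaks and the N3-H9 bond forms in the same step. In the product, N3 bears the former H9 and a formal positive charge, and C9 bears a single hydrogen and a formal negative charge.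

In this class one molecule passes through the saddle point; its barriers here are measured from the minimum at the reactant end of the path, at B3LYP-D3(BJ)/def2-SVP, on that level's own geometries and harmonic frequencies, the gas ideal at 1 atm, 298.15 K. To the electronic barrier are added the changes in zero-point energy and thermal enthalpy and the entropy term, which is minus the temperature times the change in entropy. In electronic energy the barrier is 86.8 kcal/mol, in free energy 82.4 kcal/mol: this step's correction comes to -4.4 kcal/mol. Taken alone the entropy term amounts to -0.3 kcal/mol; with one molecule, translation is kept and rotation nearly so, and what changes is vibration. 197 of this class's steps give a median correction of -3.7 kcal/mol; their middle four fifths span -4.4 kcal/mol to -3.0 kcal/mol; the step told here lies at the lower end of that range. Taking 3.7 kcal/mol off the electronic barrier of each of these steps gave the one in free energy to within 0.7 kcal/mol in at least four cases in five: the margin to keep. Tried on this step: 86.8 kcal/mol with 3.7 kcal/mol taken off comes to 83.1 kcal/mol; the calculation gives 82.4 kcal/mol: 0.7 kcal/mol off, inside the margin.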